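The alkyne `[CH:7]#[C:9]CC(OC)OC` ends in C7, a carbon that carries one hydrogen. The other carbon of the triple bond, C9, bears a methylene group, and that methylene group leads on to a carbon with two methoxy groups. The partner, `[BH:2]1OCCO1`, holds boron in a five-membered ring, with two ring oxygens on B2 and one hydrogen, H2, as its third substituent. The reaction as drawn is `COC(C[C:9]#[CH:7])OC.C1CO[BH:2]O1>>COC(C[C:9](=[CH2:7])[B:2]1OCCO1)OC`. As drawn, from left to right, this step is a hydroboration of an alkyne by a free monomeric borane, boron and hydrogen adding to one side over four centres.

Reading the two sides, B2 ends up on C9, the carbon that bears the methylene group, and H2 ends up on C7, which becomes a methylene end. Two bonds form, C9-B2 and C7-H2, and one breaks, B2-H2. C9-C7, a triple bond on the left, is drawn double on the right. The saddle point and the minima on both sides were optimised at B3LYP-D3(BJ)/def2-SVP, and every other level is a single point on those geometries. How high does the barrier come out at each of these levels, and how large is the reaction energy at each? How far does each single point stand from the number at the level of the geometry?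

Here the level is B3LYP-D3(BJ)/def2-SVP in the gas phase, energies are told in electronic energy and a barrier is measured from the separated molecules, save where something else is named. The step faces a 29.2 kcal/mol barrier at B3LYP-D3(BJ)/def2-SVP in the gas phase, in electronic energy, above the separated molecules. The first single point gives a 37.8 kcal/mol barrier at B3LYP/6-31G(d)//B3LYP-D3(BJ)/def2-SVP in the gas phase, in electronic energy, above the separated molecules. The next one yields a 33.4 kcal/mol barrier at M06-2X/def2-TZVP//B3LYP-D3(BJ)/def2-SVP in the gas phase, in electronic energy, above the separated molecules. The remaining one yields a 32.2 kcal/mol barrier at ωB97X-D/6-311+G(d,p)//B3LYP-D3(BJ)/def2-SVP in the gas phase, in electronic energy, above the separated molecules.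

Now the reaction energies. The level of the geometry yields a reaction energy of -51.7 kcal/mol at B3LYP-D3(BJ)/def2-SVP in the gas phase, in electronic energy, between the separate, relaxed molecules of the two sides. The first single point gives a reaction energy of -46.3 kcal/mol at B3LYP/6-31G(d)//B3LYP-D3(BJ)/def2-SVP in the gas phase, in electronic energy, between the separate, relaxed molecules of the two sides. The next one yields a reaction energy of -45.7 kcal/mol at M06-2X/def2-TZVP//B3LYP-D3(BJ)/def2-SVP in the gas phase, in electronic energy, between the separate, relaxed molecules of the two sides. The remaining one yields a reaction energy of -49.3 kcal/mol at ωB97X-D/6-311+G(d,p)//B3LYP-D3(BJ)/def2-SVP in the gas phase, in electronic energy, between the separate, relaxed molecules of the two sides.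

The shifts of the barrier come in the same order of levels. To begin with, from B3LYP-D3(BJ)/def2-SVP to B3LYP/6-31G(d)//B3LYP-D3(BJ)/def2-SVP the barrier, counted from the separated molecules, rises by 8.6 kcal/mol; both barriers are in electronic energy in the gas phase. Next, from B3LYP-D3(BJ)/def2-SVP to M06-2X/def2-TZVP//B3LYP-D3(BJ)/def2-SVP the barrier, counted from the separated molecules, rises by 4.2 kcal/mol; both barriers are in electronic energy in the gas phase. Finally, from B3LYP-D3(BJ)/def2-SVP to ωB97X-D/6-311+G(d,p)//B3LYP-D3(BJ)/def2-SVP the barrier, counted from the separated molecules, rises by 3.0 kcal/mol; both barriers are in electronic energy in the gas phase.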